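The forecaster thought first of the conjugated triene in the chain. What does the drawing hold? The step is `FC(F)[C:9](=[CH2:6])/[CH:3]=[CH:1]\[CH:11]=[CH:5]/[CH3:7]>>FC(F)/[C:9]([CH3:6])=[CH:3]/[CH:1]=[CH:11]\[CH:5]=[CH2:7]`. The chain runs C6, C9, C3, C1, C11, C5, C7. In the reactant it carries double bonds at C9-C6, C1-C3 and C5-C11, with a methylene end at C6 and a methyl end at C7, and the difluoromethyl group sits on C9. H7 leaves C7 and lands on C6, so H7-C7 breaks and H7-C6 forms. C7-C5, C11-C1 and C3-C9 each rise to a double bond, while C5-C11, C1-C3 and C9-C6 each drop to a single bond.

The step drawn here, read from left to right, is a [1,7]-sigmatropic hydrogen shift.

What could be argued from the structures alone? The forecaster reasoned that the two cis inner double bonds would let the chain ends approach each other. The hydrogen should then be able to bridge them. The forecaster assumed that the difluoromethyl group would be a small perturbation of the barrier. The forecaster judged that the step would be close to thermoneutral, and it reasoned that the number and conjugation of the double bonds would stay the same. The hydrogen should therefore stand roughly midway between C7 and C6. Both bonds to it should be stretched, with H7-C6 a little longer than H7-C7. The forecaster concluded that the transition state would be central.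

Each of those claims needs its number, and geometry comes up for testing before energy. How long is the bond that has to break, at its start? The optimised structure has an H7-C7 distance of 1.11 Å at the reactant end of the path. How far has it stretched at the top of the path? The calculation then has an H7-C7 distance of 1.36 Å at the transition state; the forecast of 1.42 Å for H7-C7 was 0.06 Å too long, which counts as a hit.

The receiving side needs its own yardstick, and the product supplies it with an H7-C6 distance of 1.10 Å at the product end of the path. The computed geometry has an H7-C6 distance of 1.37 Å at the transition state. The forecast of 1.46 Å for H7-C6 was 0.09 Å too long, which counts as a hit. H7-C6 at the transition state, 1.37 Å, and H7-C7, 1.36 Å, are about the same.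

Distances alone leave open how far the electrons have moved, so what do the bonds themselves show? Charges are IAO charges and bond orders are Wiberg bond orders in the IAO basis, at B3LYP-D3(BJ)/def2-SVP. The bonds to hydrogen come with H7-C7 with a bond order of 0.47 at the transition state and H7-C6 with a bond order of 0.44. Along the chain, the bonds drawn single in the reactant show C7-C5 with a bond order of 1.36, C11-C1 with a bond order of 1.41 and C3-C9 with a bond order of 1.40. Those drawn double there show C5-C11 with a bond order of 1.46, C1-C3 with a bond order of 1.43 and C9-C6 with a bond order of 1.34.

And the charges at the two ends of the transfer? C7 carries a charge of -0.39 e on C7 at the reactant end of the path, and then a charge of -0.32 e on C7 at the transition state. C6 carries a charge of -0.27 e on C6 at the reactant end of the path, and then a charge of -0.33 e on C6 at the transition state.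

How far has the transfer come at its saddle point, and is there any intermediate on the way? The path runs in one stage. H7-C7 has made 51% of its change in bond order at the transition state, and H7-C6 has made 47% of its change in bond order. The two forming and breaking bonds have made 49% of their change in bond order on average. The calculation assigns the transfer a synchronicity of 0.97 at the transition state. At the transition state, H7-C7 and H7-C6 are about equally far along. The blind forecast that the transition state would be central holds: the saddle point is central.

That leaves the energies, and a convention has to come with them. Energies are given in electronic energy at ωB97M-V/def2-TZVP//B3LYP-D3(BJ)/def2-SVP in the gas phase, unless something else is named, and a barrier is counted from the reactant at its lowest located minimum. Where does the path end? The calculation puts the step at a -5.6 kcal/mol reaction energy in electronic energy between the separate, relaxed molecules of the two sides at ωB97M-V/def2-TZVP//B3LYP-D3(BJ)/def2-SVP in the gas phase. And how high is the climb? The answer is a barrier in electronic energy above the reactant at its lowest located minimum at ωB97M-V/def2-TZVP//B3LYP-D3(BJ)/def2-SVP in the gas phase that comes to 23.9 kcal/mol. The blind forecast of 24.0 kcal/mol for the barrier in electronic energy above the reactant at its lowest located minimum at ωB97M-V/def2-TZVP//B3LYP-D3(BJ)/def2-SVP in the gas phase was 0.1 kcal/mol too high, which counts as a hit.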